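In `COC[C:3](=[CH2:7])[CH2:8][O:9][C:5](SC)=[S:2]>>COC[C:3]([CH2:7][S:2][C:5](SC)=[O:9])=[CH2:8]`, C3, the middle carbon of the allyl part of the reactant, bears a methoxymethyl group and stands between two methylene carbons: C7, joined to it by the double bond, and C8, joined to it by a single bond and bearing O9. O9 links C8 to C5. C5 carries three heteroatoms: O9, the thione sulfur S2, and the sulfur of a methylthio group. The reactant is an open-chain molecule, and the product is an isomer of it. At the saddle point, S2, C5, O9, C8, C3 and C7 form a ring of six atoms in the shape of a boat. In the one step drawn, the new bond S2-C7 forms and O9-C8 breaks. In the same step, C3-C7 drops to a single bond, C8-C3 rises to a double bond, S2-C5 drops to a single bond, and C5-O9 rises to a double bond. In the product, C5 is a carbonyl carbon bearing two sulfur atoms, S2 links C5 to C7, and C8 is the methylene end of the carbon-carbon double bond.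

40 reactions that we have computed ourselves make up a card (the numbers of one class's reactions, counted together) of this reaction's class: each is, as drawn, a [3,3] rearrangement of an O-allylic thiono compound to the S-allylic thiolo compound, drawn as one step; without exception they start from an O-allylic S-methyl xanthate, N,N-dimethylthionocarbamate, O-methyl thionocarbonate or thionoester, and bear on the allyl part no group, one group on the middle carbon, or two methyl groups on the carbon that bears oxygen or the far end carbon; where a reaction has more than one path, the card counts the one that passes through a boat-shaped saddle point. Energies are electronic energies at ωB97M-V/def2-TZVP//B3LYP-D3(BJ)/def2-SVP in the gas phase; a barrier counts from the minimum at the reactant end of the path. The card's barriers have a median of 31.5 kcal/mol; eight of ten lie between 26.7 kcal/mol and 34.3 kcal/mol. The card's test on itself: each member is left out in turn and given the median of the others; the mean absolute error is 2.1 kcal/mol, and 65% of the estimates lie within two kcal/mol. Without this reaction in the count the card's median, its estimate, is 31.5 kcal/mol. This reaction's calculated barrier is 31.9 kcal/mol. Among the card's barriers this one lies inside the span that holds eight of ten. The estimate came out 0.4 kcal/mol too low, a miss smaller than the card's mean error of 2.1 kcal/mol. At the saddle point, in eight of ten of the card's reactions S2-C7 measures between 2.43 Å and 2.67 Å; the card's estimate is 2.58 Å, the calculated length 2.58 Å; in eight of ten of the card's reactions O9-C8 measures between 1.83 Å and 1.94 Å; the card's estimate is 1.90 Å, the calculated length 1.92 Å.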